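`C[C:2](=[CH:9][CH-:4][N+:7](c1ccc(Cl)cc1)=[CH2:5])[CH3:1]`

A: On the left, C1 is a methyl carbon bonded to C2, and it carries H1. C2 also bears a second methyl group and a double bond to C9. C9 is bonded to C4, which holds the formal negative charge and is attached to N7. N7 holds the formal positive charge; it carries a chlorophenyl ring and a double bond to the methylene carbon C5.

B: Show me both sides.

A: The step as drawn is `C[C:2](=[CH:9][CH-:4][N+:7](c1ccc(Cl)cc1)=[CH2:5])[CH3:1]>>C[C:2](/[CH:9]=[CH:4]\[N:7](c1ccc(Cl)cc1)[CH3:5])=[CH2:1]`. On the right, N7 is neutral and carries a methyl group made up of C5 and the former H1. C1 and C2 now share a terminal double bond, C9 and C4 share another one, and C4 is still bonded to N7. The formal charges are gone.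

B: Name the bonds by label, then.

A: H1-C5 forms and H1-C1 breaks. C1-C2 rises to a double bond, C9-C4 rises to a double bond, C2-C9 drops to a single bond, and N7-C5 drops to a single bond. The chlorophenyl ring stays on N7 on both sides, and the second methyl group stays on C2.

B: So H1 moves between the two ends of a chain of six atoms: C1, C2, C9, C4, N7, C5.

A: The step drawn here, read from left to right, is a [1,6] shift of hydrogen from a methyl group, cis to the dipole on the far carbon of the vinyl group, to the methylene end of a vinyl azomethine ylide, giving an N-methyl-1-aminodiene.

B: Fix the terms for reading the path.

A: The level is B3LYP-D3(BJ)/def2-SVP in the gas phase, the energies are given in electronic energy and a barrier is counted from the minimum at the reactant end of the path, unless something else is named. Also, by bond order is meant the Wiberg bond order in the IAO basis.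

B: Then walk the path from the reactant end.

A: Watch H1 and its two carbons, C1 and C5. 3% into the stretch of the path in which the bonds change, the electronic energy at B3LYP-D3(BJ)/def2-SVP in the gas phase stands at 1.0 kcal/mol above the minimum at the reactant end of the path; H1-C5 is 1.94 Å long (bond order 0.10), H1-C1 is 1.13 Å long (0.84).

B: Where on the path does the transition state lie?

A: The transition state lies at 35% of the stretch of the path in which the bonds change.

B: How high is that transition state?

A: The calculation gives a barrier of 2.9 kcal/mol in electronic energy above the minimum at the reactant end of the path at B3LYP-D3(BJ)/def2-SVP in the gas phase. Beside it stands a barrier of 5.6 kcal/mol in electronic energy above the minimum at the reactant end of the path at ωB97M-V/def2-TZVP//B3LYP-D3(BJ)/def2-SVP in the gas phase.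

B: Is that transition state early or late, going by the bond orders?

A: Early or late is judged here by the bond orders: on average the two forming and breaking bonds have come 31% of their way at the transition state (early under 40%, late over 60%), which makes it early; the place on the way, in per cent of the stretch, is a second measure. Along the path the bonds change in one stage.

B: What do H1-C5 and H1-C1 look like further on?

A: 96% into the stretch of the path in which the bonds change, the electronic energy at B3LYP-D3(BJ)/def2-SVP in the gas phase stands at 19.9 kcal/mol below the minimum at the reactant end of the path; H1-C5 is 1.10 Å long (bond order 0.90), H1-C1 is 2.02 Å long (0.04). The point at 96% of that stretch is not the path's end: its energy stands 6.1 kcal/mol above the minimum at the product end of the path. The step has a reaction energy that comes to -26.0 kcal/mol in electronic energy between the minima at the two ends of the path at B3LYP-D3(BJ)/def2-SVP in the gas phase.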